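`CO[C@H:6]1[CH:2]=[CH:8][CH2:7][S:1]1(=O)=O`

Let us put the two molecules side by side on the board. Each is a five-membered ring holding a sulfur that carries two oxygens, with a double bond between C2 and C8. The sulfur S1 is bonded to C6 and C7. C7 is a plain methylene, and C6 bears the group we change: a methoxy group in `CO[C@H:6]1[CH:2]=[CH:8][CH2:7][S:1]1(=O)=O`, a tert-butyl group in `CC(C)(C)[C@@H:6]1[CH:2]=[CH:8][CH2:7][S:1]1(=O)=O`. So the change sits directly on an atom that loses a bond. Both C6-S1 and C7-S1 break in the same step, and sulfur dioxide leaves. C2-C8 drops to a single bond, while C6-C2 and C8-C7 rise to double bonds, and a diene remains.

From the structures alone, one would expect the two carbons losing sulfur to become somewhat electron poor and partly planar on the way to the transition state. The forecaster reasoned that the oxygen lone pair of the methoxy group would donate into the forming p orbital on C6. It reasoned that the same lone pair would weaken C6-S1 already in the reactant. The tert-butyl group was thought to offer weaker help at the new trigonal carbon. The forecaster concluded that the methoxy member would have the lower barrier, and that the gap would come from a donor effect outweighing the help of the alkyl group.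

Now we need energies, and the level is ωB97M-V/def2-TZVP//B3LYP-D3(BJ)/def2-SVP in the gas phase and the energies are given in electronic energy, unless something else is named; a barrier is counted from the reactant at its lowest located minimum. As to the two barriers, the blind forecast that the methoxy member would have the lower barrier holds: the barrier in electronic energy above the reactant at its lowest located minimum at ωB97M-V/def2-TZVP//B3LYP-D3(BJ)/def2-SVP in the gas phase for the tert-butyl member, 31.0 kcal/mol, is higher than that for the methoxy member, 26.0 kcal/mol. The blind forecast of 3.0 kcal/mol for the gap by which the methoxy member would lie below the other, both barriers taken in electronic energy above the reactant at its lowest located minimum at ωB97M-V/def2-TZVP//B3LYP-D3(BJ)/def2-SVP in the gas phase, came out 2.0 kcal/mol too small, which counts as a hit. Written as one difference, the barrier in electronic energy above the reactant at its lowest located minimum at ωB97M-V/def2-TZVP//B3LYP-D3(BJ)/def2-SVP in the gas phase of the methoxy member lies 5.0 kcal/mol below that of the tert-butyl member. At the level of the geometries themselves, the barrier in electronic energy above the reactant at its lowest located minimum at B3LYP-D3(BJ)/def2-SVP in the gas phase for the tert-butyl member, 18.3 kcal/mol, is higher than that for the methoxy member, 12.6 kcal/mol.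

Let us now go to the two transition states and take the bonds one at a time. The bond orders are of Wiberg's kind, in the IAO basis and the charges are IAO charges, at B3LYP-D3(BJ)/def2-SVP. The group sits on C6. We begin with C6-S1 and with S1 itself, and the two members are about the same in the share of its change in bond order that C6-S1 has made and the charge on S1, all at the transition state. Now for C7-S1, on the carbon with no group: the share of its change in bond order that C7-S1 has made at the transition state of the methoxy member, 35%, is smaller than that at the transition state of the tert-butyl member, 54%. Within each member, C6-S1 is further along than C7-S1 at the transition state of the methoxy member, and at the transition state of the tert-butyl member, C6-S1 and C7-S1 are about equally far along. As for position along the path, the transition state is central in both members. The diene and sulfur dioxide stand at the end of the step, and the reaction energy in electronic energy between the separate, relaxed molecules of the two sides at ωB97M-V/def2-TZVP//B3LYP-D3(BJ)/def2-SVP in the gas phase for the methoxy member, 10.5 kcal/mol, is lower than that for the tert-butyl member, 16.0 kcal/mol.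

The charges come next, beginning with the carbon that carries the group: the charge on C6 at the transition state of the methoxy member, 0.06 e, is more positive than that at the transition state of the tert-butyl member, -0.14 e. On the plain methylene end, the charge on C7 at the transition state of the methoxy member, -0.39 e, is more negative than that at the transition state of the tert-butyl member, -0.33 e.

Does the charge on C7 at the transition state go along with the barrier in this pair?

In this pair the lower barrier in electronic energy above the reactant at its lowest located minimum at ωB97M-V/def2-TZVP//B3LYP-D3(BJ)/def2-SVP in the gas phase goes with the more negative charge on C7 at the transition state.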